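Question: for the ring closure `N/[C:6](=[N:1]/C[C:4]#[CH:7])[OH:3]>>N[C:6]([N:1]1C[C:4]1=[CH2:7])=[O:3]`, how high is the barrier at each of the levels applied to one set of optimised structures?

Two bonds have to be made, C7-H3 and N1-C4, and one bond, O3-H3, has to be broken. In the reactant `N/[C:6](=[N:1]/C[C:4]#[CH:7])[OH:3]` the hydrogen H3 stands on the oxygen O3, which is bonded to C6; C6 is doubly bonded to N1, and N1 is linked through a methylene group to the alkyne carbon C4, whose partner is the terminal carbon C7. In the product `N[C:6]([N:1]1C[C:4]1=[CH2:7])=[O:3]` N1 is bonded to C4, so a ring of three atoms has closed from N1, the methylene carbon and C4. The former H3 now stands on C7, which has become a methylene end outside that ring. The remaining bonds adjust as drawn: C6-O3 rises to a double bond, C6-N1 drops to a single bond, and the triple bond C4-C7 drops to a double bond. At the saddle point the reacting atoms form a ring of six atoms: N1, C6, O3, H3, C7 and C4.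

The saddle point and the minima on both sides were optimised at B3LYP-D3(BJ)/def2-SVP, and each further level is a single point on those structures. As to conventions, energies are given in electronic energy at B3LYP-D3(BJ)/def2-SVP in the gas phase, unless something else is named, and a barrier is counted from the minimum at the reactant end of the path.

How high is the barrier at the geometry's own level, and what is the reaction energy there? The calculation finds a 39.5 kcal/mol barrier in electronic energy above the minimum at the reactant end of the path at B3LYP-D3(BJ)/def2-SVP in the gas phase. Beside it stands a reaction energy in electronic energy between the minima at the two ends of the path at B3LYP-D3(BJ)/def2-SVP in the gas phase that comes to -12.6 kcal/mol.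

What does each further level give for this saddle point? The level that keeps the basis set comes next, with a 40.2 kcal/mol barrier in electronic energy above the minimum at the reactant end of the path at B3LYP/def2-SVP//B3LYP-D3(BJ)/def2-SVP in the gas phase. As for the shift, in electronic energy in the gas phase, the change from B3LYP-D3(BJ)/def2-SVP to B3LYP/def2-SVP//B3LYP-D3(BJ)/def2-SVP moves the barrier, counted from the minimum at the reactant end of the path, by 0.6 kcal/mol, which counts as about the same. The same level yields a reaction energy in electronic energy between the minima at the two ends of the path at B3LYP/def2-SVP//B3LYP-D3(BJ)/def2-SVP in the gas phase that comes to -12.8 kcal/mol.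

Next come the two levels with the other basis set. One of them returns a 49.4 kcal/mol barrier in electronic energy above the minimum at the reactant end of the path at M06-2X/def2-TZVP//B3LYP-D3(BJ)/def2-SVP in the gas phase. Against the geometry's own level, in electronic energy in the gas phase, the change from B3LYP-D3(BJ)/def2-SVP to M06-2X/def2-TZVP//B3LYP-D3(BJ)/def2-SVP raises the barrier, counted from the minimum at the reactant end of the path, by 9.9 kcal/mol. Its single points on the two minima lead to a reaction energy in electronic energy between the minima at the two ends of the path at M06-2X/def2-TZVP//B3LYP-D3(BJ)/def2-SVP in the gas phase that comes to -8.5 kcal/mol.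

The remaining level has a 46.8 kcal/mol barrier in electronic energy above the minimum at the reactant end of the path at ωB97M-V/def2-TZVP//B3LYP-D3(BJ)/def2-SVP in the gas phase. It comes with a reaction energy in electronic energy between the minima at the two ends of the path at ωB97M-V/def2-TZVP//B3LYP-D3(BJ)/def2-SVP in the gas phase that comes to -8.5 kcal/mol. For its shift, in electronic energy in the gas phase, the change from B3LYP-D3(BJ)/def2-SVP to ωB97M-V/def2-TZVP//B3LYP-D3(BJ)/def2-SVP raises the barrier, counted from the minimum at the reactant end of the path, by 7.2 kcal/mol.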